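A: Take the bonds, as drawn: `c1(Cc2nccc(-c3n(c(=O)c([c:6]c3CC(C)C)OC[CH:1]=[CH2:4])Cc3cc4c(cccc4)cc3)c2)ccccc1>>c1(Cc2ccccc2)cc(-c2n(Cc3ccc4ccccc4c3)c(c3[c:6]([C@@H:1]([CH2:4])CO3)c2CC(C)C)=O)ccn1`. C1-C6 forms, and no bond breaks. C4-C1 falls to a single bond.

B: What sits on those atoms?

A: C6 is the ring carbon that carries the unpaired electron in the reactant. One of its neighbours bears the isobutyl group, and the other bears the oxygen of the allyl ether. C1 is the inner carbon of the allyl group, one methylene away from that oxygen, and C4 is the terminal methylene.

B: So a tether through that oxygen links the two carbons that have to bond. What does the product look like around C1?

A: In the product C1 bears C4 as a methylene group outside the new ring, and the unpaired electron sits on C4. The drawing shows a five-membered ring closure by an aryl radical on an allyl group.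

B: How long is the forming bond at the transition state, and what has become of the double bond there?

A: The optimised transition state has a C1-C6 distance of 2.34 Å in the transition state, beside C4-C1 of length 1.34 Å in the transition structure.

B: And what are the lengths to compare these with?

A: The double bond of the allyl group has a C4-C1 length of 1.32 Å at the path's reactant end. The new bond shows C1-C6 at 1.53 Å at the path's product end, next to C4-C1 at 1.48 Å in the path's last minimum.

B: What is the barrier?

A: For the energies, gas-phase free energy (Grimme's treatment of low modes, at 298 K and 1 atm) is meant, measured from the starting minimum. The energies and coordinates were obtained with a neural network potential named OrbMol v2. Computed, the step faces a barrier of 2.9 kcal/mol. The barrier is that of one initial conformer.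

B: And the balance of the step?

A: The calculation assigns it a reaction energy of -29.8 kcal/mol, between the two end minima. The potential imitates ωB97M-V/def2-TZVPD.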